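Take `C/[N:8]=[C:9](\C)[O:3][C:5](=O)C(F)F>>C[N:8]([C:9](C)=[O:3])[C:5](=O)C(F)F`: the bond N8-C5 has to be made and the bond O3-C5 has to be broken. As drawn, from left to right, this step is a Mumm rearrangement.

The reactant is an open chain with no ring anywhere. Its spine runs from a methyl group on N8, across a double bond to C9, on to O3 and then to C5. N8 has two neighbours, that methyl group and C9, and it carries a lone pair. C9 bears a methyl group of its own besides N8 and O3. The double bond has a set geometry as drawn: the methyl group on N8 and the methyl group on C9 stand on the same side of it, and O3 lies across from the methyl group on N8. O3 links C9 and C5 by one single bond to each. C5 is a carbonyl carbon: it holds an unlabelled oxygen by a double bond, and a difluoromethyl group, whose carbon bears two fluorine atoms and one hydrogen.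

The unit that shifts is C5 with its carbonyl oxygen and its difluoromethyl group. O3 and N8 are both bonded to C9 on each side of the arrow, so this unit passes from one neighbour of C9 to the other. In the same step, C9-O3 rises to a double bond and C9-N8 drops to a single bond. The product, `C[C:9](=[O:3])[N:8](C)[C:5](=O)C(F)F`, is an open-chain imide: N8 now bears three carbons, namely its methyl group, C9 and C5, and O3 is a carbonyl oxygen on C9.

Barriers from the reactant at its lowest located minimum, in electronic energy, in the gas phase, on geometries optimised at B3LYP-D3(BJ)/def2-SVP. The barrier of this step: 12.7 kcal/mol at B3LYP/def2-SVP; 11.9 kcal/mol at B3LYP-D3(BJ)/def2-SVP; the move, -0.8 kcal/mol. For that change the class's median is -1.0 kcal/mol over 110 steps computed alike; eight of ten lie between -2.0 kcal/mol and +0.3 kcal/mol; this step lies inside that span. Add the class's median to a barrier at B3LYP/def2-SVP: in eight of ten or more of these steps the sum lay within 1.3 kcal/mol of the barrier at B3LYP-D3(BJ)/def2-SVP; on a next step of the class allow for as much. This step's own sum, 11.7 kcal/mol, misses its barrier at B3LYP-D3(BJ)/def2-SVP by 0.2 kcal/mol: within the allowance; with nothing added the two barriers lie 0.8 kcal/mol apart; this step is one of the 110 steps counted.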